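At the saddle point of this step, how much of the old carbon-nitrogen bond is left, and how much of the new one exists? The reaction is `N#C[C:5](C#N)=[CH:7][CH2:4][N:3]=[N+:8]=[N-:1]>>N#C[C:5](C#N)([CH:7]=[CH2:4])[N:1]=[N+:8]=[N-:3]`. The step drawn here, read from left to right, is a [3,3]-sigmatropic shift of an allylic azide (Winstein rearrangement).

On the left, N3 of the azide sits on the methylene carbon C4, and C7 joins that carbon by a single bond and C5 by a double bond; C5 carries both cyano groups. On the right, N1, the other terminal nitrogen of the azide, sits on C5, which now holds four substituents, and C4 is the end of a vinyl group. So N1-C5 forms and N3-C4 breaks, while C4-C7 rises to a double bond and C7-C5 drops to a single bond. How long are the two reacting bonds at the saddle point, and how far has each come? Does charge differ at the two terminal nitrogens on the way there?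

The optimised structure has a single imaginary frequency of 287i cm-1 and 2.08 Å for N1-C5 and 2.29 Å for N3-C4 at the transition state. For scale, the calculation has an N3-C4 distance of 1.47 Å at the reactant end of the path and an N1-C5 distance of 1.49 Å at the product end of the path. The charges are IAO charges and the bond orders are of Wiberg's kind, in the IAO basis, at B3LYP-D3(BJ)/def2-SVP. The old bond and the new one stand at a bond order of 0.25 for N3-C4 at the transition state and a bond order of 0.37 for N1-C5. In the calculation, N3-C4 has made 74% of its change in bond order, and N1-C5 has made 40% of its change in bond order. The two forming and breaking bonds have made 57% of their change in bond order on average; the saddle point is central, and along the path the bonds change in one stage. The incoming nitrogen N1 carries a charge of -0.15 e on N1 at the reactant end of the path, then a charge of -0.27 e on N1 at the transition state. The departing nitrogen N3 carries a charge of -0.30 e on N3 at the reactant end of the path, then a charge of -0.23 e on N3 at the transition state.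

How high is the climb, and where does it end? Barriers are counted from the reactant at its lowest located minimum; unless something else is named they are given in free energy (low modes after Grimme, 1 M), in the gas phase, at ωB97X-D/def2-TZVP//B3LYP-D3(BJ)/def2-SVP. The computed step has a 37.1 kcal/mol barrier in free energy (low modes after Grimme, 1 M) above the reactant at its lowest located minimum at ωB97X-D/def2-TZVP//B3LYP-D3(BJ)/def2-SVP in the gas phase. Its end point comes with a reaction energy of 12.9 kcal/mol in free energy (low modes after Grimme, 1 M) between the separate, relaxed molecules of the two sides at ωB97X-D/def2-TZVP//B3LYP-D3(BJ)/def2-SVP in the gas phase.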